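`CO[B-:8](OC)([CH2:1]C(C)C)[N:4](C)[Cl:6]`

Boron B8 carries a formal negative charge and four groups: two methoxy groups, the isobutyl group through its methylene carbon C1, and the nitrogen N4. N4 bears a methyl group and the chlorine Cl6 as well as its link to boron. The branch point of the isobutyl group stands one carbon away from C1. The reaction as drawn is `CO[B-:8](OC)([CH2:1]C(C)C)[N:4](C)[Cl:6]>>CO[B:8](OC)[N:4](C)[CH2:1]C(C)C.[Cl-:6]`. As drawn, from left to right, this step is a shift of carbon from boron to nitrogen with loss of chloride. C1-N4 forms, while C1-B8 and N4-Cl6 break. On the right, boron keeps both methoxy groups and stays joined to N4, which now carries the isobutyl group and the methyl group; chloride stands apart as a free anion.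

The forecaster reasoned that the chlorine on N4 should be a good leaving group. It reasoned that a primary carbon such as C1 should migrate readily. The forecaster thought that the two methoxy groups would make the loss of the C1-B8 bond cheaper. A weakly bound leaving group and charge spread out at the saddle point should make the step facile. For the whole step, one would expect a carbon-boron bond and a weak nitrogen-chlorine bond to be traded for a strong carbon-nitrogen bond. A well-solvated chloride and pi character in the boron-nitrogen bond should add to that gain. The forecaster concluded that the step should be exothermic.

How high is the saddle point? What follows is electronic energy at ωB97M-V/def2-TZVP on geometries from B3LYP-D3(BJ)/ma-def2-SVP (with p functions on hydrogen) in a conductor-like polarizable continuum model of tetrahydrofuran, with each barrier counted from the reactant at its lowest located minimum, wherever nothing else is named; the geometries were optimised in that medium too. The calculation finds a 16.7 kcal/mol barrier above the reactant at its lowest located minimum, in electronic energy at ωB97M-V/def2-TZVP//B3LYP-D3(BJ)/ma-def2-SVP (with p functions on hydrogen) in a conductor-like polarizable continuum model of tetrahydrofuran for the passage of C1 from B8 to N4. The blind forecast of 10.0 kcal/mol for the barrier in electronic energy above the reactant at its lowest located minimum at ωB97M-V/def2-TZVP//B3LYP-D3(BJ)/ma-def2-SVP (with p functions on hydrogen) in a conductor-like polarizable continuum model of tetrahydrofuran was 6.7 kcal/mol too low. The path has a starting point of its own, and from there the count yields a 16.7 kcal/mol barrier above the minimum at the reactant end of the path, in electronic energy at ωB97M-V/def2-TZVP//B3LYP-D3(BJ)/ma-def2-SVP (with p functions on hydrogen) in a conductor-like polarizable continuum model of tetrahydrofuran.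

The level of theory is the next thing to vary. With the saddle point and the minima on both sides kept as optimised at B3LYP-D3(BJ)/ma-def2-SVP (with p functions on hydrogen), the barrier in electronic energy above the reactant at its lowest located minimum in a conductor-like polarizable continuum model of tetrahydrofuran comes to 6.9 kcal/mol at B3LYP-D3(BJ)/ma-def2-SVP (with p functions on hydrogen), 9.5 kcal/mol at B3LYP-D3(BJ)/def2-TZVP, 13.3 kcal/mol at PBE0-D3(BJ)/def2-TZVP and 16.7 kcal/mol at ωB97M-V/def2-TZVP.

The medium comes last among the variations. For the continuum of the geometries themselves, going from the gas phase to a conductor-like polarizable continuum model of tetrahydrofuran at B3LYP-D3(BJ)/ma-def2-SVP (with p functions on hydrogen), both on the geometries optimised in a conductor-like polarizable continuum model of tetrahydrofuran, in electronic energy, lowers the barrier, counted from the reactant at its lowest located minimum, by 4.0 kcal/mol. With a second continuum, going from the gas phase to a conductor-like polarizable continuum model of dichloromethane at B3LYP-D3(BJ)/ma-def2-SVP (with p functions on hydrogen), both on the geometries optimised in a conductor-like polarizable continuum model of tetrahydrofuran, in electronic energy, lowers the barrier, counted from the reactant at its lowest located minimum, by 4.1 kcal/mol. With a third, going from the gas phase to a conductor-like polarizable continuum model of water at B3LYP-D3(BJ)/ma-def2-SVP (with p functions on hydrogen), both on the geometries optimised in a conductor-like polarizable continuum model of tetrahydrofuran, in electronic energy, lowers the barrier, counted from the reactant at its lowest located minimum, by 4.8 kcal/mol.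

Where does the step lead? The path closes with a -69.0 kcal/mol reaction energy between the minima at the two ends of the path, in electronic energy at ωB97M-V/def2-TZVP//B3LYP-D3(BJ)/ma-def2-SVP (with p functions on hydrogen) in a conductor-like polarizable continuum model of tetrahydrofuran. Its geometry level gives a -78.0 kcal/mol reaction energy between the minima at the two ends of the path, in electronic energy at B3LYP-D3(BJ)/ma-def2-SVP (with p functions on hydrogen) in a conductor-like polarizable continuum model of tetrahydrofuran. The separated species show a -66.3 kcal/mol reaction energy between the separate, relaxed molecules of the two sides, in electronic energy at ωB97M-V/def2-TZVP//B3LYP-D3(BJ)/ma-def2-SVP (with p functions on hydrogen) in a conductor-like polarizable continuum model of tetrahydrofuran. The blind forecast of -48.0 kcal/mol for the reaction energy in electronic energy between the separate, relaxed molecules of the two sides at ωB97M-V/def2-TZVP//B3LYP-D3(BJ)/ma-def2-SVP (with p functions on hydrogen) in a conductor-like polarizable continuum model of tetrahydrofuran was 18.3 kcal/mol too high.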